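`COC(OC)[C@@H:1]1[CH:10]=[CH:8][CH2:4][CH:11]=[CH:7]1>>COC(OC)[c:1]1[cH:10][cH:8][cH:4][cH:11][cH:7]1.[H][H]`

`COC(=O)c1ccc([C@@H:1]2[CH:10]=[CH:8][CH2:4][CH:11]=[CH:7]2)cc1>>COC(=O)c1ccc(-[c:1]2[cH:10][cH:8][cH:4][cH:11][cH:7]2)cc1.[H][H]`

Each of the two reactions drawn here, read from left to right, is a loss of dihydrogen from a cyclohexa-1,4-diene to an arene.

The dimethoxymethyl member and the 4-(methoxycarbonyl)phenyl member share one ring and one set of bond changes in it. Each starts from a six-membered carbon ring in which the saturated atoms C1 and C4 stand opposite each other. C1 is bonded to C10 and C7, C4 is bonded to C8 and C11, and the double bonds C10-C8 and C11-C7 link the two sides. C1 carries H1 and the substituent; C4 carries H4 and a second hydrogen, which stays in place. In both reactions one bond forms, H1-H4, and two bonds break, H1-C1 and C4-H4. The two hydrogens leave the ring as one molecule.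

The one group that is changed is the substituent on C1, so it sits directly on an atom whose bond to hydrogen breaks, across the ring from C4. In the dimethoxymethyl member this group is a saturated carbon bearing one hydrogen and two methoxy groups. In the 4-(methoxycarbonyl)phenyl member it is a benzene ring joined to C1 through one ring carbon, with a methyl ester on the ring carbon para to that junction. The dimethoxymethyl member gives a benzene ring carrying the dimethoxymethyl group, and the 4-(methoxycarbonyl)phenyl member gives two benzene rings joined by a single bond, the ester group still in its para position. Each also gives dihydrogen.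

One set of geometries, from B3LYP-D3(BJ)/def2-SVP, serves both levels; a gap is called only where it is larger than 1.0 kcal/mol; the barriers are told in electronic energy, in the gas phase; both members' barriers are counted from the reactant at its lowest located minimum.

The barriers at B3LYP/def2-SVP are 48.7 kcal/mol for the dimethoxymethyl member and 47.1 kcal/mol for the 4-(methoxycarbonyl)phenyl member; the 4-(methoxycarbonyl)phenyl member's is the lower by 1.6 kcal/mol.

At B3LYP-D3(BJ)/def2-SVP one finds a barrier of 46.1 kcal/mol for the dimethoxymethyl member and of 45.2 kcal/mol for the 4-(methoxycarbonyl)phenyl member; at 0.9 kcal/mol apart the two are too close to call.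

The barriers move by -2.6 kcal/mol for the dimethoxymethyl member and by -1.9 kcal/mol for the 4-(methoxycarbonyl)phenyl member between B3LYP/def2-SVP and B3LYP-D3(BJ)/def2-SVP: the gap (the 4-(methoxycarbonyl)phenyl member's barrier less the dimethoxymethyl member's) goes from -1.6 kcal/mol to -0.9 kcal/mol and so moves by 0.7 kcal/mol.

For the 107 pairs counted in this class, which 71 reactions make up, the same change of level moves a barrier by 2.2 kcal/mol in the median and a pair's gap by 0.1 kcal/mol, sizes without sign; eight of ten gaps move by 0.2 kcal/mol or less; where the gap is called at B3LYP/def2-SVP, in 46 pairs, the order holds at B3LYP-D3(BJ)/def2-SVP in 43, turns in none and is too close to call in 3; this pair is one of those counted.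

Turning to a further pair of the class, carry the gap over from B3LYP/def2-SVP to B3LYP-D3(BJ)/def2-SVP unchanged and allow 0.2 kcal/mol, which covers eight cases of ten; a single barrier is another matter: its median move, 2.2 kcal/mol, is at least twice the gap's, 0.1 kcal/mol; the 0.2 kcal/mol comes from the spread of the gaps' moves and holds nothing of the error of either level.

This pair's gap moves by 0.7 kcal/mol, beyond the 0.2 kcal/mol that eight of ten keep; the pair's order, called at B3LYP/def2-SVP, comes too close to call at B3LYP-D3(BJ)/def2-SVP.

How often such an estimate holds was counted on some computed cases of the class; for further cases it may hold less often.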